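Let us start with what our forecaster had in front of it: the structures, the bonds that change, the level, the medium and what was asked, and no number from the calculation at all. So we write the same thing on the board: `C/[N:5]=[N+:8](\C)[N-:7]C(=O)C(F)(F)F.C[CH:3]=[CH2:4]>>C[N:5]1[N:8](C)[N:7](C(=O)C(F)(F)F)[CH2:4][C@H:3]1C`. The step drawn here, read from left to right, is a 1,3-dipolar cycloaddition of an azimine to an alkene. Partner A is `C/[N:5]=[N+:8](\C)[N-:7]C(=O)C(F)(F)F`, which bears N5, N7 and N8, and partner B is `[CH2:4]=[CH:3]C`, which bears C3 and C4.

Let us read the drawing slowly. Partner A is a chain of three nitrogens. N5 carries a methyl group, the middle atom N8 carries a methyl group and the formal positive charge, and N7 carries the formal negative charge and a trifluoroacetyl group. In partner B, C3 carries a methyl group and C4 is the methylene end. N5-C3 and N7-C4 are the new bonds. On the way, N5-N8 drops to a single bond and C3-C4 drops to a single bond. The product is drawn with a five-membered ring of three nitrogens and two carbons.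

Now we follow the forecaster, who looked at those substituents. The forecaster reasoned that the trifluoroacetyl group would pull electron density out of N7. It thought that this would make N7 the more electrophilic end of the dipole and N5 the more nucleophilic end, which is probably the wrong way round, since that group stabilises the negative charge on N7 and should leave N5 the more electrophilic end. The forecaster judged that C4 would carry the larger frontier-orbital amplitude. The methyl group on C3 was thought to make approach at that carbon harder. The forecaster concluded that donation from C4 into N7 should dominate, so N7-C4 should be distinctly more advanced than N5-C3. It expected a definite length for each forming bond, with N7-C4 the shorter of the two. The forecaster reasoned that a reactive azimine and an unactivated alkene should fix the height of the barrier, and it guessed a single figure for that height. The forecaster expected both pi systems to be only partly disrupted, and it concluded that the transition state would be central.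

Now we turn to the optimised saddle point, one bond at a time. The structure has N5-C3 measuring 2.14 Å at the transition state. The forecast of 2.30 Å for N5-C3 came out 0.16 Å too long. The other new bond comes in with N7-C4 measuring 2.10 Å. The forecast of 2.10 Å for N7-C4 came out exactly right, which counts as a hit. For scale we add N5-C3 measuring 1.47 Å at the product end of the path and N7-C4 measuring 1.47 Å.

Lengths are one way to look at a bond, and electrons are another. A word on terms: by bond order is meant the Wiberg bond order in the IAO basis, by charge the IAO charge, at B3LYP-D3(BJ)/def2-SVP. The saddle point carries a bond order of 0.40 for N5-C3 at the transition state and a bond order of 0.37 for N7-C4. The two bonds drawn double show a bond order of 1.33 for N5-N8 and a bond order of 1.46 for C3-C4. Now we compare each forming bond with its two ends: N5-C3 has made 40% of its change in bond order, and N7-C4 has made 39% of its change in bond order. The two bonds are thus more evenly advanced than the forecaster guessed when it put N7-C4 distinctly ahead. On average the two forming bonds stand at 39% of their change in bond order. The blind forecast that the transition state would be central does not hold: this is an early transition state. The path has a single stage, and along the path N5-C3 and N7-C4 change together.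

What about the charges at the two atoms of that second new bond? We read a charge of -0.32 e on N7 at the reactant end of the path, then a charge of -0.22 e on N7 at the transition state. On the alkene side we read a charge of -0.32 e on C4 at the reactant end of the path, then a charge of -0.22 e on C4 at the transition state. Next we put the frontier orbitals of the separated partners on the board: partner B has the HOMO of partner B at -7.0 eV at B3LYP-D3(BJ)/def2-SVP, and partner A has the LUMO of partner A at -2.8 eV at B3LYP-D3(BJ)/def2-SVP. The gap from the HOMO of partner B to the LUMO of partner A at B3LYP-D3(BJ)/def2-SVP, 4.3 eV, is smaller than the gap from the HOMO of partner A to the LUMO of partner B at B3LYP-D3(BJ)/def2-SVP, 7.6 eV.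

That leaves the energy, so we fix our conventions. Barriers are counted from the separated molecules; unless something else is named they are given in electronic energy, in the gas phase, at ωB97M-V/def2-TZVP//B3LYP-D3(BJ)/def2-SVP. The path computed for this step runs through the endo saddle point. Over the whole step the calculation gives a -45.6 kcal/mol reaction energy in electronic energy between the separate, relaxed molecules of the two sides at ωB97M-V/def2-TZVP//B3LYP-D3(BJ)/def2-SVP in the gas phase. Then we take the saddle point apart into its bills. One bill is 10.3 kcal/mol of electronic energy to distort partner A into its transition-state shape at B3LYP-D3(BJ)/def2-SVP in the gas phase. The second bill is 9.4 kcal/mol of electronic energy to distort partner B into its transition-state shape at B3LYP-D3(BJ)/def2-SVP in the gas phase. Against those two stands an electronic interaction energy of -13.5 kcal/mol between the two distorted partners at the transition state at B3LYP-D3(BJ)/def2-SVP in the gas phase. The 10.3 kcal/mol of electronic energy to distort partner A, the 9.4 kcal/mol of electronic energy to distort partner B and the electronic interaction energy of -13.5 kcal/mol between them add up to the barrier of 6.2 kcal/mol in electronic energy above the separated molecules at B3LYP-D3(BJ)/def2-SVP in the gas phase. The barrier we carry away from the board is a barrier in electronic energy above the separated molecules at ωB97M-V/def2-TZVP//B3LYP-D3(BJ)/def2-SVP in the gas phase that comes to 15.0 kcal/mol. The blind forecast of 19.0 kcal/mol for the barrier in electronic energy above the separated molecules at ωB97M-V/def2-TZVP//B3LYP-D3(BJ)/def2-SVP in the gas phase came out 4.0 kcal/mol too high.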